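Bonds to follow in `C[CH2:9][OH:7].COC(OC)[C:2](C(F)F)=[O:5]>>C[CH:9]=[O:7].COC(OC)[C@@H:2](C(F)F)[OH:5]`: H9-C2 and H7-O5 form, H9-C9 and O7-H7 break.

As drawn, from left to right, this step is an uncatalysed transfer of two hydrogens from an alcohol to a carbonyl group.

Reading the drawing atom by atom: C9 is the alcohol carbon, and it carries a methyl group, O7 with H7 on it, H9 and one further hydrogen. In the other partner, C2 is doubly bonded to O5 and also carries a difluoromethyl group and a dimethoxymethyl group. H9 moves from C9 to C2, and H7 moves from O7 to O5. C9-O7 rises to a double bond. C2-O5 drops to a single bond. On the right, C2 bears four different groups: the former H9, O5 with the former H7 on it, and the two carbon groups it began with. The fluorines and methoxy groups are untouched as drawn.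

The saddle point and the minima on both sides were optimised at B3LYP-D3(BJ)/def2-SVP; every other level here is a single point on those geometries. Open questions for my notes: how high is this saddle point above the two molecules? How far does that number differ from one level to the next? And how far does the energy of the whole step differ?

What follows is electronic energy at B3LYP-D3(BJ)/def2-SVP in the gas phase, with each barrier counted from the separated molecules, wherever nothing else is named.

I take the shifts ahead of the barriers themselves, each one counted from the geometry's own level. In the first single point the functional stays and the basis set changes: in electronic energy in the gas phase, the change from B3LYP-D3(BJ)/def2-SVP to B3LYP-D3(BJ)/6-31G(d)//B3LYP-D3(BJ)/def2-SVP raises the barrier, counted from the separated molecules, by 3.4 kcal/mol. Next, the basis set stays and the functional changes: in electronic energy in the gas phase, the change from B3LYP-D3(BJ)/def2-SVP to PBE0-D3(BJ)/def2-SVP//B3LYP-D3(BJ)/def2-SVP lowers the barrier, counted from the separated molecules, by 2.0 kcal/mol.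

Functional and basis set both change in the remaining three levels. The first two of these share a basis set, and the third has its own. For the first, in electronic energy in the gas phase, the change from B3LYP-D3(BJ)/def2-SVP to M06-2X/def2-TZVP//B3LYP-D3(BJ)/def2-SVP raises the barrier, counted from the separated molecules, by 9.2 kcal/mol. For the second, in electronic energy in the gas phase, the change from B3LYP-D3(BJ)/def2-SVP to ωB97M-V/def2-TZVP//B3LYP-D3(BJ)/def2-SVP raises the barrier, counted from the separated molecules, by 10.1 kcal/mol. For the third, in electronic energy in the gas phase, the change from B3LYP-D3(BJ)/def2-SVP to ωB97X-D/6-311+G(d,p)//B3LYP-D3(BJ)/def2-SVP raises the barrier, counted from the separated molecules, by 9.5 kcal/mol.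

Now the barriers, in the same order of levels. The geometry's own level has a 12.5 kcal/mol barrier at B3LYP-D3(BJ)/def2-SVP in the gas phase, in electronic energy, above the separated molecules. The single point with the other basis set gives a 15.9 kcal/mol barrier at B3LYP-D3(BJ)/6-31G(d)//B3LYP-D3(BJ)/def2-SVP in the gas phase, in electronic energy, above the separated molecules. The one with the other functional gives a 10.5 kcal/mol barrier at PBE0-D3(BJ)/def2-SVP//B3LYP-D3(BJ)/def2-SVP in the gas phase, in electronic energy, above the separated molecules. The calculation then has a 21.7 kcal/mol barrier at M06-2X/def2-TZVP//B3LYP-D3(BJ)/def2-SVP in the gas phase, in electronic energy, above the separated molecules. Next comes a 22.6 kcal/mol barrier at ωB97M-V/def2-TZVP//B3LYP-D3(BJ)/def2-SVP in the gas phase, in electronic energy, above the separated molecules. The remaining level has a 22.0 kcal/mol barrier at ωB97X-D/6-311+G(d,p)//B3LYP-D3(BJ)/def2-SVP in the gas phase, in electronic energy, above the separated molecules.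

Then the whole step, from the molecules on the left to those on the right, again level by level. The geometry's own level has a reaction energy of -10.0 kcal/mol at B3LYP-D3(BJ)/def2-SVP in the gas phase, in electronic energy, between the separate, relaxed molecules of the two sides. Beside it stand a reaction energy of -9.5 kcal/mol at B3LYP-D3(BJ)/6-31G(d)//B3LYP-D3(BJ)/def2-SVP in the gas phase, in electronic energy, between the separate, relaxed molecules of the two sides and a reaction energy of -10.0 kcal/mol at PBE0-D3(BJ)/def2-SVP//B3LYP-D3(BJ)/def2-SVP in the gas phase, in electronic energy, between the separate, relaxed molecules of the two sides. The next two entries are a reaction energy of -9.4 kcal/mol at M06-2X/def2-TZVP//B3LYP-D3(BJ)/def2-SVP in the gas phase, in electronic energy, between the separate, relaxed molecules of the two sides and a reaction energy of -9.2 kcal/mol at ωB97M-V/def2-TZVP//B3LYP-D3(BJ)/def2-SVP in the gas phase, in electronic energy, between the separate, relaxed molecules of the two sides. Then comes a reaction energy of -9.1 kcal/mol at ωB97X-D/6-311+G(d,p)//B3LYP-D3(BJ)/def2-SVP in the gas phase, in electronic energy, between the separate, relaxed molecules of the two sides.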